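Look at the drawing with me: `c1cc(C[C:2]#[CH:8])co1.C[S:1][OH:7]>>C[S@:1](/[CH:8]=[CH:2]/Cc1ccoc1)=[O:7]`. What sits on the reacting atoms? C8 is the end carbon of the triple bond and carries one hydrogen. Its neighbour C2 carries the methylene group that links the alkyne to the furan ring. In the other molecule, S1 carries a methyl group and O7, and O7 carries H7. Now compare the two sides. Two bonds form, C8-S1 and C2-H7, and one breaks, O7-H7. The furan ring is drawn alike on both sides.

The step drawn here, read from left to right, is a syn addition of a sulfenic acid to an alkyne over five centres, giving the vinyl sulfoxide.

How high is the barrier of this step? And is that one number, or does it depend on what you count and how you compute it?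

The level is ωB97M-V/def2-TZVP//B3LYP-D3(BJ)/def2-SVP in the gas phase and the energies are given in electronic energy, unless something else is named; a barrier is counted from the separated molecules. For this saddle point you start from a barrier of 14.5 kcal/mol at ωB97M-V/def2-TZVP//B3LYP-D3(BJ)/def2-SVP in the gas phase, in electronic energy, above the separated molecules.

Now walk through the kinds of energy, beginning from this bare electronic energy. Zero-point energy is the next stop, and there you find a barrier of 13.3 kcal/mol at ωB97M-V/def2-TZVP//B3LYP-D3(BJ)/def2-SVP in the gas phase, in electronic energy with zero-point energy, above the separated molecules. The enthalpy of activation is the difference in enthalpy between the saddle point and the separated molecules. What does it come to here? You get a barrier of 12.7 kcal/mol at ωB97M-V/def2-TZVP//B3LYP-D3(BJ)/def2-SVP in the gas phase, in enthalpy, above the separated molecules. What about free energy? The step now stands at a barrier of 25.8 kcal/mol at ωB97M-V/def2-TZVP//B3LYP-D3(BJ)/def2-SVP in the gas phase, in free energy (harmonic, 1 atm), above the separated molecules. Does the handling of the low modes change that? You read a barrier of 26.3 kcal/mol at ωB97M-V/def2-TZVP//B3LYP-D3(BJ)/def2-SVP in the gas phase, in free energy (low modes after Grimme, 1 atm), above the separated molecules. And the standard state? In the harmonic treatment you have a barrier of 23.9 kcal/mol at ωB97M-V/def2-TZVP//B3LYP-D3(BJ)/def2-SVP in the gas phase, in free energy (harmonic, 1 M), above the separated molecules. With the low modes handled after Grimme, you arrive at a barrier of 24.4 kcal/mol at ωB97M-V/def2-TZVP//B3LYP-D3(BJ)/def2-SVP in the gas phase, in free energy (low modes after Grimme, 1 M), above the separated molecules.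

Now hold the geometries fixed and vary the level instead. What does each level give? With the saddle point and the minima on both sides kept as optimised at B3LYP-D3(BJ)/def2-SVP, the barrier in electronic energy above the separated molecules in the gas phase comes to 8.9 kcal/mol at B3LYP-D3(BJ)/def2-SVP, 9.2 kcal/mol at B3LYP-D3(BJ)/6-31G(d), 10.4 kcal/mol at B3LYP-D3(BJ)/def2-TZVP, 13.5 kcal/mol at ωB97X-D/def2-SVP and 14.5 kcal/mol at ωB97M-V/def2-TZVP. How does each compare with the level of the geometry itself? With B3LYP-D3(BJ)/def2-SVP as the reference, B3LYP-D3(BJ)/6-31G(d)//B3LYP-D3(BJ)/def2-SVP moves the barrier, counted from the separated molecules, by no more than 0.3 kcal/mol, which counts as about the same, in electronic energy in the gas phase. On the same footing, with B3LYP-D3(BJ)/def2-SVP as the reference, B3LYP-D3(BJ)/def2-TZVP//B3LYP-D3(BJ)/def2-SVP gives a barrier, counted from the separated molecules, that is 1.5 kcal/mol higher, in electronic energy in the gas phase. Likewise, with B3LYP-D3(BJ)/def2-SVP as the reference, ωB97X-D/def2-SVP//B3LYP-D3(BJ)/def2-SVP gives a barrier, counted from the separated molecules, that is 4.6 kcal/mol higher, in electronic energy in the gas phase.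

Where does all this lead? The path shows a -16.4 kcal/mol reaction energy at B3LYP-D3(BJ)/def2-SVP in the gas phase, in electronic energy, between the minima at the two ends of the path. The step has a -24.8 kcal/mol reaction energy at ωB97M-V/def2-TZVP//B3LYP-D3(BJ)/def2-SVP in the gas phase, in electronic energy, between the minima at the two ends of the path.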